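Exam question: for the step below, follow the path from the reactant to the product, and state where the transition state lies and how high the barrier stands.

The reaction as drawn is `C/[CH:4]=[CH:6]/[N-:7][N+:5]#[C:9]c1ccc(Cl)cc1>>C[C@@H:4]1[CH:6]=[N:7][N:5]=[C:9]1c1ccc(Cl)cc1`. The step drawn here, read from left to right, is a 1,5-electrocyclisation of an N-vinyl nitrile imine.

Start at the reactant end. C4 carries the methyl group and is double-bonded to C6. C6 is single-bonded to N7, which bears the formal negative charge. N7 is joined to N5, which bears the formal positive charge, and N5 is triple-bonded to C9. C9 carries the benzene ring with its chlorine. The chain therefore runs C4, C6, N7, N5, C9, and its two end atoms share no bond here.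

The product holds a five-membered ring with two adjacent nitrogens. One bond forms, C9-C4, and none breaks as drawn. C4 is a stereocentre in the product. The drawing also moves the multiple bonds: C6-C4 drops to a single bond, N7-C6 rises to a double bond, and C9-N5 is triple in the reactant and double in the product.

The energies need a common footing: unless something else is named, barriers are counted from the minimum at the reactant end of the path and given in electronic energy, in the gas phase, at B3LYP-D3(BJ)/def2-SVP. The bonds need one too: the charges are IAO charges and the bond orders are of Wiberg's kind, in the IAO basis.

On the path, the bond to look at is C9-C4. 1% of the way along the stretch of the path in which the bonds change, the electronic energy at B3LYP-D3(BJ)/def2-SVP in the gas phase lies 12.6 kcal/mol above the minimum at the reactant end of the path; C9-C4 measures 2.76 Å (bond order 0.12).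

Where does the transition state lie? The transition state lies at 34% of the stretch of the path in which the bonds change.

How high is the barrier? The step has a barrier that comes to 17.0 kcal/mol in electronic energy above the minimum at the reactant end of the path at B3LYP-D3(BJ)/def2-SVP in the gas phase. The calculation also gives a barrier that comes to 12.4 kcal/mol in electronic energy above the minimum at the reactant end of the path at ωB97M-V/def2-TZVP//B3LYP-D3(BJ)/def2-SVP in the gas phase.

How far has the bond change come at the transition state? Judged by how far the bond change has come at the transition state, 27% (under 40% early, over 60% late), the transition state is early; the per cent of the stretch says where it lies on the way, which is another measure. The path has a single stage.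

At which point of the stretch does the new bond between C9 and C4 reach the middle of its change? C9-C4 is half changed at 50% of the stretch of the path in which the bonds change.

Then look once more at C9-C4. 73% of the way along the stretch of the path in which the bonds change, the electronic energy at B3LYP-D3(BJ)/def2-SVP in the gas phase lies 2.9 kcal/mol above the minimum at the reactant end of the path; C9-C4 measures 1.92 Å (bond order 0.78). From the point at 73% of that stretch the energy has 39.6 kcal/mol yet to fall to the minimum at the product end of the path. The step as a whole has a -36.7 kcal/mol reaction energy in electronic energy between the minima at the two ends of the path at B3LYP-D3(BJ)/def2-SVP in the gas phase. With the geometries unchanged, a better level, ωB97M-V/def2-TZVP, gives this step a reaction energy of -49.8 kcal/mol.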